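`COc1ccc([N+:4]([BH3-:6])=[CH2:9])cc1>>COc1ccc([N:4]([BH2:6])[CH3:9])cc1`

`Fc1ccccc1[N+:4]([BH3-:6])=[CH2:9]>>Fc1ccccc1[N:4]([BH2:6])[CH3:9]`

One class holds both reactions shown: taken from left to right as drawn, either one is a hydride shift from boron to carbon in the Lewis adduct of a borane and an imine.

The single change between the two structures is the aryl group on N4: a 4-methoxyphenyl group in the 4-methoxyphenyl member, a 2-fluorophenyl group in the 2-fluorophenyl member. On the left-hand side of each reaction, N4 carries a formal positive charge and is double-bonded to the methylene carbon C9. It is also bonded to B6, a boron with a formal negative charge and three hydrogens, one of them H6. On the right-hand side stands a neutral molecule in which C9 is a methyl carbon holding the former H6 and B6 keeps two hydrogens. The right-hand side has one new bond, H6-C9. B6-H6 is gone, and C9-N4 drops to a single bond. The formal charges on N4 and B6 are absent on the right-hand side. On both sides of both reactions, the aryl group sits directly on N4, an atom whose bonds change. Its substituent lies further off. In the 4-methoxyphenyl member, the methoxy group is on the ring carbon para to the one bonded to N4. In the 2-fluorophenyl member, the fluorine is on the ring carbon next to the one bonded to N4.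

Only the level changes; the reaction energies stay electronic and in the gas phase; reactants and products keep the structures optimised at B3LYP-D3(BJ)/def2-SVP, at whichever level their energy is computed; which member has the lower, that is the more negative, reaction energy is said only for differences above 1.0 kcal/mol; both reaction energies are defined alike: the difference between the reactant and the product, each at its lowest located minimum, with the left-hand side subtracted.

At B3LYP/def2-SVP, -30.6 kcal/mol is computed as the reaction energy of the 4-methoxyphenyl member, -33.1 kcal/mol as that of the 2-fluorophenyl member; the 2-fluorophenyl member's reaction energy is the lower of the two, by 2.5 kcal/mol.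

Taken at B3LYP-D3(BJ)/def2-SVP, the reaction energy is -30.4 kcal/mol in the 4-methoxyphenyl member's case and -32.7 kcal/mol in the 2-fluorophenyl member's; the difference comes to 2.3 kcal/mol, and the lower value belongs to the 2-fluorophenyl member.

The difference, the 2-fluorophenyl member's reaction energy less the 4-methoxyphenyl member's, is what a formal exchange would cost or give: the 2-fluorophenyl member's reaction forwards together with the 4-methoxyphenyl member's backwards.

Between B3LYP/def2-SVP and B3LYP-D3(BJ)/def2-SVP the shifts in reaction energy are +0.2 kcal/mol for the 4-methoxyphenyl member, +0.4 kcal/mol for the 2-fluorophenyl member; the difference reads -2.5 kcal/mol at B3LYP/def2-SVP and -2.3 kcal/mol at B3LYP-D3(BJ)/def2-SVP and so changes by 0.2 kcal/mol.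

Within the class (130 counted pairs from 95 reactions), the median sizes are 0.3 kcal/mol for the shift of a reaction energy and 0.2 kcal/mol for the change of a difference; in eight pairs out of ten the change stays at 0.5 kcal/mol or less; a lower member can be named at B3LYP/def2-SVP in 83 pairs: at B3LYP-D3(BJ)/def2-SVP the same member is lower in 78, the other in none, and the call is too close in 5; this pair was itself counted for the class.

If a further pair from the class is to be judged, take the difference at B3LYP-D3(BJ)/def2-SVP to be its value at B3LYP/def2-SVP: within 0.5 kcal/mol of that value eight times out of ten; the ranking is kept in 78 of 83 ranked pairs; single reaction energies are shifted more, but less than twice as much: 0.3 kcal/mol against 0.2 kcal/mol in the median; agreement between the two settings is counted; the accuracy of either level is a separate matter.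

For this pair the rule is off by 0.2 kcal/mol, a miss within the 0.5 kcal/mol that covers eight pairs in ten; at B3LYP/def2-SVP as at B3LYP-D3(BJ)/def2-SVP, the lower reaction energy belongs to the 2-fluorophenyl member.

How often such an estimate holds was counted on some computed cases of the class; for further cases it may hold less often.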